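`C[C:5](=[CH2:2])[NH:6][CH:1](C)[CH3:9]`

Two bonds carry this step: C9-C2 forms and C1-C9 breaks. The methyl carbon C9 leaves C1, the carbon bound to the nitrogen N6, and ends on C2, the methylene end of the double bond to C5.

What does that make of the molecule? The reactant `C[C:5](=[CH2:2])[NH:6][CH:1](C)[CH3:9]` is neutral throughout. In the product `C/[C:5]([CH2:2][CH3:9])=[NH+:6]/[CH-:1]C` the C5-C2 bond drops to a single bond, C5 is drawn with a double bond to N6, the nitrogen bears a positive formal charge and C1 a negative one. The whole change reads `C[C:5](=[CH2:2])[NH:6][CH:1](C)[CH3:9]>>C/[C:5]([CH2:2][CH3:9])=[NH+:6]/[CH-:1]C`.

Where do the geometries come from? The saddle point and the minima on both sides of it were optimised at B3LYP-D3(BJ)/def2-SVP in the gas phase. Every other level named below is a single point on those geometries.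

How are the energies counted? By this convention: barriers are counted from the minimum at the reactant end of the path; unless something else is named they are given in electronic energy, in the gas phase, at B3LYP-D3(BJ)/def2-SVP.

How high is the climb for a methyl group that changes its carbon partner, at the level of the geometries? The optimised structures yield a barrier of 76.7 kcal/mol in electronic energy above the minimum at the reactant end of the path at B3LYP-D3(BJ)/def2-SVP in the gas phase.

What does the dispersion term contribute to that number? With the term left out, the result is a barrier of 77.9 kcal/mol in electronic energy above the minimum at the reactant end of the path at B3LYP/def2-SVP//B3LYP-D3(BJ)/def2-SVP in the gas phase. Here, at B3LYP-D3(BJ)/def2-SVP, in electronic energy, the D3(BJ) dispersion term lowers the barrier, counted from the minimum at the reactant end of the path, by 1.2 kcal/mol.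

What do the two levels with the triple-zeta basis set give on these geometries? One of them returns a barrier of 82.2 kcal/mol in electronic energy above the minimum at the reactant end of the path at M06-2X/def2-TZVP//B3LYP-D3(BJ)/def2-SVP in the gas phase. The other comes to a barrier of 83.1 kcal/mol in electronic energy above the minimum at the reactant end of the path at ωB97M-V/def2-TZVP//B3LYP-D3(BJ)/def2-SVP in the gas phase.

How does the product, with its two formal charges, stand against the reactant? At the geometry's own level the calculation finds a 30.6 kcal/mol reaction energy in electronic energy between the minima at the two ends of the path at B3LYP-D3(BJ)/def2-SVP in the gas phase. The second level in the order taken above has a 29.8 kcal/mol reaction energy in electronic energy between the minima at the two ends of the path at B3LYP/def2-SVP//B3LYP-D3(BJ)/def2-SVP in the gas phase. The next level in the same order shows a 36.7 kcal/mol reaction energy in electronic energy between the minima at the two ends of the path at M06-2X/def2-TZVP//B3LYP-D3(BJ)/def2-SVP in the gas phase, and the one after it a 38.4 kcal/mol reaction energy in electronic energy between the minima at the two ends of the path at ωB97M-V/def2-TZVP//B3LYP-D3(BJ)/def2-SVP in the gas phase.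

How large are the shifts of the barrier against the geometry's own level? Set against B3LYP-D3(BJ)/def2-SVP, M06-2X/def2-TZVP//B3LYP-D3(BJ)/def2-SVP raises the barrier, counted from the minimum at the reactant end of the path, by 5.5 kcal/mol, both in electronic energy in the gas phase. Set against B3LYP-D3(BJ)/def2-SVP, ωB97M-V/def2-TZVP//B3LYP-D3(BJ)/def2-SVP raises the barrier, counted from the minimum at the reactant end of the path, by 6.4 kcal/mol, both in electronic energy in the gas phase.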